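In the azide `N#CC[N:3]=[N+:6]=[N-:2]` the nitrogen N3 carries a cyanomethyl group, N6 is the central nitrogen with the formal positive charge, and N2 is the terminal nitrogen with the formal negative charge. In the alkyne `C[C:5]#[C:8]CC` the carbon C5 bears a methyl group and C8 bears an ethyl group. In the product `CC[c:8]1[n:2][n:6][n:3](CC#N)[c:5]1C` these five atoms make up one ring. Two bonds form in this step: N3-C5 forms and N2-C8 forms.

The forecaster reasoned that the cyano group should act on the azide only weakly, since a methylene group separates the two. It thought that an alkyne with an alkyl group at each end would be a sluggish partner, because its frontier orbitals should lie apart from those of the azide and because both alkyl groups would have to bend back at the saddle point. For the reaction energy, the forecaster argued that the triple bond and the cumulated double bonds of the azide would be exchanged for two new single bonds within a stabilised ring, so that energy should be released.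

The convention comes next: what follows is electronic energy at ωB97M-V/def2-TZVP on geometries from B3LYP-D3(BJ)/def2-SVP in the gas phase wherever nothing else is named, with each barrier counted from the separated molecules. For this saddle point the calculation finds a barrier of 19.6 kcal/mol in electronic energy above the separated molecules at ωB97M-V/def2-TZVP//B3LYP-D3(BJ)/def2-SVP in the gas phase. The blind forecast of 25.0 kcal/mol for the barrier in electronic energy above the separated molecules at ωB97M-V/def2-TZVP//B3LYP-D3(BJ)/def2-SVP in the gas phase was 5.4 kcal/mol too high. Between the two sides lies a -73.6 kcal/mol reaction energy in electronic energy between the separate, relaxed molecules of the two sides at ωB97M-V/def2-TZVP//B3LYP-D3(BJ)/def2-SVP in the gas phase. On that quantity, the blind forecast of -55.0 kcal/mol for the reaction energy in electronic energy between the separate, relaxed molecules of the two sides at ωB97M-V/def2-TZVP//B3LYP-D3(BJ)/def2-SVP in the gas phase was 18.6 kcal/mol too high.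

The same saddle point can be quoted in further kinds of energy. Going from electronic energy to electronic energy with zero-point energy at B3LYP-D3(BJ)/def2-SVP in the gas phase moves the barrier, counted from the separated molecules, by 0.8 kcal/mol, which counts as about the same. The enthalpy of activation is the difference in enthalpy between the saddle point and the starting molecules, that is, the electronic energy with zero-point energy and thermal terms added. Going from electronic energy to enthalpy at B3LYP-D3(BJ)/def2-SVP in the gas phase moves the barrier, counted from the separated molecules, by 0.3 kcal/mol, which counts as about the same. The free energy is the next kind: going from electronic energy to free energy (harmonic, 1 atm) at B3LYP-D3(BJ)/def2-SVP in the gas phase raises the barrier, counted from the separated molecules, by 14.5 kcal/mol. With the other treatment of the low modes, going from electronic energy to free energy (low modes after Grimme, 1 atm) at B3LYP-D3(BJ)/def2-SVP in the gas phase raises the barrier, counted from the separated molecules, by 14.5 kcal/mol. Changing the standard state as well leaves a barrier of 32.3 kcal/mol in free energy (low modes after Grimme, 1 M) above the separated molecules at ωB97M-V/def2-TZVP//B3LYP-D3(BJ)/def2-SVP in the gas phase.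

The level of theory remains to be varied: with the saddle point and the minima on both sides kept as optimised at B3LYP-D3(BJ)/def2-SVP, the barrier in electronic energy above the separated molecules in the gas phase comes to 13.7 kcal/mol at B3LYP-D3(BJ)/def2-SVP, 18.8 kcal/mol at B3LYP/6-31G(d), 12.4 kcal/mol at B3LYP-D3(BJ)/6-31G(d), 18.0 kcal/mol at ωB97X-D/def2-SVP and 19.6 kcal/mol at ωB97M-V/def2-TZVP. Set against B3LYP-D3(BJ)/def2-SVP, B3LYP/6-31G(d)//B3LYP-D3(BJ)/def2-SVP raises the barrier, counted from the separated molecules, by 5.0 kcal/mol, both in electronic energy in the gas phase. Set against B3LYP-D3(BJ)/def2-SVP, B3LYP-D3(BJ)/6-31G(d)//B3LYP-D3(BJ)/def2-SVP lowers the barrier, counted from the separated molecules, by 1.3 kcal/mol, both in electronic energy in the gas phase. Set against B3LYP-D3(BJ)/def2-SVP, ωB97X-D/def2-SVP//B3LYP-D3(BJ)/def2-SVP raises the barrier, counted from the separated molecules, by 4.3 kcal/mol, both in electronic energy in the gas phase.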